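`Fc1c(F)c(F)c([C:5]#[N+:3][S-:9])c(F)c1F.C[C:4]#[C:8]CO>>C[c:4]1[s:9][n:3][c:5](-c2c(F)c(F)c(F)c(F)c2F)[c:8]1CO`

`Fc1c(F)c(F)c([C:5]#[N+:3][S-:9])c(F)c1F.C[C:4]#[C:8]Br>>C[c:4]1[s:9][n:3][c:5](-c2c(F)c(F)c(F)c(F)c2F)[c:8]1Br`

One class holds both reactions shown: taken from left to right as drawn, either one is a 1,3-dipolar cycloaddition of a nitrile sulfide to an alkyne.

The same molecule stands on the left-hand side of both reactions: a pentafluorophenyl ring on C5, a triple bond from C5 to N3, and a terminal sulfur, S9, on N3, with formal charges of plus on N3 and minus on S9. Beside it stands an alkyne, with C4 and C8 as its triple-bonded carbons and a methyl group on C4. The right-hand side of each reaction is a single molecule with a five-membered ring. That ring runs through S9, N3, C5, C8 and C4, and closes back to S9.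

Two bonds form in both reactions: C5-C8 and S9-C4. Neither reaction severs a bond outright. The triple bonds between C5 and N3 and between C4 and C8 are gone as triple bonds, and each of these atom pairs stands joined within the ring.

The one group that changes is the group on C8: a hydroxymethyl group in the hydroxymethyl member, a bromine atom in the bromo member. On the left-hand side it sits on an alkyne carbon, and on the right-hand side on the ring carbon between C4 and C5. C8 is itself an atom whose bonds change, and the group stands directly on it on both sides. The bromine is bonded to C8 directly; the hydroxymethyl group is bonded through its methylene carbon, which places its oxygen two bonds from C8.

One definition serves both members: right-hand side less left-hand side, taken between the separate, relaxed molecules of the two sides; which member has the lower, that is the more negative, reaction energy is said only for differences above 1.0 kcal/mol; in the solvent model no structure is relaxed again: reactants and products stand as optimised in the gas phase; only the medium changes; the reaction energies stay electronic and at B3LYP-D3(BJ)/def2-SVP.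

The hydroxymethyl member has a reaction energy of -81.7 kcal/mol in the gas phase, the bromo member one of -83.5 kcal/mol; the bromo member's reaction energy is the lower of the two, by 1.8 kcal/mol.

In a conductor-like polarizable continuum model of toluene the reaction energy of the hydroxymethyl member is -80.3 kcal/mol and that of the bromo member -82.7 kcal/mol: a difference of 2.4 kcal/mol, and the bromo member lies lower.

The difference, the bromo member's reaction energy less the hydroxymethyl member's, is what a formal exchange would cost or give: the bromo member's reaction forwards together with the hydroxymethyl member's backwards.

Between the gas phase and the conductor-like model of toluene the shifts in reaction energy are +1.4 kcal/mol for the hydroxymethyl member, +0.8 kcal/mol for the bromo member: the difference goes from -1.8 kcal/mol to -2.4 kcal/mol, a change of 0.6 kcal/mol.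

For 363 pairs from 281 reactions of the class, this change of medium shifts a reaction energy by 1.8 kcal/mol and the difference within a pair by 0.2 kcal/mol, median sizes; in eight pairs out of ten the difference changes by at most 0.6 kcal/mol; 186 pairs can be ranked in the gas phase, and in the conductor-like model of toluene the ranking is unchanged in 176, reversed in none and lost, as too close, in 10; this pair is part of that count.

In the case of one more pair from this class, take the difference in the conductor-like model of toluene to be its value in the gas phase: within 0.6 kcal/mol of that value eight times out of ten; the ranking is kept in 176 of 186 ranked pairs; the 0.2 kcal/mol of a difference compares with 1.8 kcal/mol for a reaction energy on its own: at least double; what is measured is the change of medium, not the error of the continuum model.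

In this pair the difference changes by 0.6 kcal/mol, within the rule's 0.6 kcal/mol; in the gas phase as in the conductor-like model of toluene, the lower reaction energy belongs to the bromo member.

How often such an estimate holds was counted on some computed cases of the class; for further cases it may hold less often.

B3LYP-D3(BJ)/def2-SVP puts the gas-phase reaction energies too high: on the same geometries ωB97M-V/def2-TZVP gives -89.9 kcal/mol for the hydroxymethyl member and -93.4 kcal/mol for the bromo member.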